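Begin with the ring of reacting atoms at the saddle point: it has five atoms, and you can pick all of them out of the reaction as drawn, `CN(C)C(=O)[N-:9]/[N+:3](C)=[N:1]/C.FC(F)(F)[C:4]#[CH:7]>>CN(C)C(=O)[N:9]1[N:3](C)[N:1](C)[CH:7]=[C:4]1C(F)(F)F`. Where do those five atoms come from? Three are nitrogens of one molecule, linked in an open chain N9, N3, N1. N9 carries the carbonyl of the dimethylamide group and a formal negative charge. N3 carries a methyl group and a formal positive charge. N1 carries the other methyl group and is drawn with a double bond to N3. The remaining two atoms are the carbons of the other molecule, joined by a triple bond: C4 bears the trifluoromethyl group and C7 bears the hydrogen.

What has to happen for the open chain to become a ring? Both ends of the nitrogen chain have to bond to the carbons. Which end goes to which carbon? Read the product: you find N9 bonded to C4 and N1 bonded to C7. So N1-C7 is a new bond, N9-C4 is a new bond, and two bonds form in the same step. What becomes of the multiple bonds you started with? N1-N3 drops to a single bond, and C7-C4 drops to a double bond. N3-N9 is drawn single on both sides.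

Now look at the product as a whole. It has a five-membered ring of three nitrogens and two carbons, with its one ring double bond between the two carbons. Each nitrogen of the ring is drawn neutral with three single bonds, so the formal charges of N9 and N3 are gone. The trifluoromethyl group stays on C4, the hydrogen stays on C7, and the dimethylamide group stays on N9. How high is the barrier to this step?

Each number in a solvent rests on single points at the gas-phase geometries, in electronic energy at B3LYP-D3(BJ)/def2-SVP, and is set against the gas phase; the barrier is counted from the complex of the two partners; up to 0.5 kcal/mol counts as about the same. The calculation gives a barrier of 13.3 kcal/mol in the gas phase. In acetonitrile the conductor-like model raises the barrier by 1.1 kcal/mol and SMD raises it by 0.7 kcal/mol. In toluene the conductor-like model raises the barrier by 0.6 kcal/mol and SMD raises it by 0.1 kcal/mol: the second counts as about the same as in the gas phase. In the conductor-like model the barrier comes out about the same in acetonitrile and in toluene: 0.5 kcal/mol apart. The charges are IAO charges. The labelled atoms are N9, N3 and N1 of the nitrogen chain and C4 and C7 of the triple bond as drawn, and at them N1-C7 and N9-C4 form, N1-N3 drops to a single bond and C7-C4 drops to a double bond. The labelled atoms bear 0.18 e less charge, whatever its sign, at the transition state than at the reactant end of the path. Of every 100 steps computed alike whose labelled atoms bear over 0.10 e less charge, signs aside, at the transition state, acetonitrile in the conductor-like model lowers the barrier in 31, leaves it about the same in 36 and raises it in 33: this step is one of the 33 with the higher barrier; in SMD acetonitrile raises this step's barrier.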